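Good morning, everyone: put this reaction on the board and read it with me: `CC(=O)Oc1c[c:8]([O:1][CH2:6][CH:2]=[CH2:7])[cH:11][cH:5][cH:4]1>>CC(=O)OC1=C[C:8](=[O:1])[C@H:11]([CH2:7][CH:2]=[CH2:6])[CH:5]=[CH:4]1`. What sits on the reacting atoms? Ring carbon C8 carries the oxygen O1, and O1 carries an allyl chain: C6 is its methylene end, C2 its middle carbon and C7 its terminal carbon, with the chain's double bond joining C2 and C7. Next to C8 stands C11, a ring carbon with one hydrogen. C11 is bonded to C5, and C5 to C4. And the ester group? It stands on the ring carbon next to C4, para to C11, and one unlabelled ring carbon separates it from C8.

Now look at the right-hand side. The carbon ring keeps all six of its atoms and the ester group keeps its place, but the ring is no longer a benzene ring. O1 is now a ketone oxygen on C8. C11 keeps its hydrogen and holds the allyl chain, attached through C7, the end that was free in the ether.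

Which bonds must change? C11-C7 forms and O1-C6 breaks. Those are the only two bonds that appear or vanish. Within the chain, C6-C2 rises to a double bond and C2-C7 drops to a single bond. At the saddle point, C8, O1, C6, C2, C7 and C11 form a six-membered ring in a chair shape, and C11-C5 and C5-C4 lie outside that ring.

How high is that saddle point? Energies are electronic, at B3LYP-D3(BJ)/def2-SVP; the barrier is counted from the minimum at the reactant end of the path; each number in a solvent rests on single points at the gas-phase geometries and is set against the gas phase; 0.5 kcal/mol or less counts as about the same. The calculation finds a barrier of 34.2 kcal/mol in the gas phase for this passage of the allyl chain from O1 to C11. In acetonitrile the conductor-like model lowers the barrier by 3.1 kcal/mol and SMD lowers it by 2.6 kcal/mol. In toluene the conductor-like model lowers the barrier by 1.7 kcal/mol and SMD lowers it by 1.4 kcal/mol. Acetonitrile leaves the barrier 1.4 kcal/mol below where toluene leaves it, both in the conductor-like model. By charge is meant the IAO charge. The labelled atoms, as drawn, are the oxygen O1, the allyl carbons C6, C2 and C7, and the ring carbons C8, C11, C5 and C4: at them C11-C7 forms, O1-C6 breaks, C8-O1, C6-C2 and C5-C4 each rise to a double bond, and C11-C8, C2-C7 and C11-C5 each drop to a single bond. At the transition state the labelled atoms bear 0.21 e more charge, signs aside, than at the reactant end of the path. In every 100 steps computed alike whose labelled atoms bear over 0.10 e more charge, signs aside, at the transition state, acetonitrile in the conductor-like model lowers the barrier in 64, raises it in 16 and leaves it about the same in 20: this step belongs to the 64 with the lower barrier; in SMD acetonitrile lowers this step's barrier.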